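In `C[C@H:1]1[C:3](c2ccccc2)=[CH:4][CH2:9][S:6]1(=O)=O>>C/[CH:1]=[C:3](\c1ccccc1)[CH:4]=[CH2:9].O=[S:6]=O`, two bonds have to break: C1-S6 and C9-S6. No bond forms between atoms that start unbonded, and three carbon-carbon bonds change order as drawn. The reactant is a five-membered ring of C1, C3, C4, C9 and S6, with a methyl group on C1, a phenyl group on C3 and two oxygen atoms on S6. The one carbon-carbon double bond of the ring joins C3 and C4. Losing S6 with its two oxygen atoms leaves C1, C3, C4 and C9 linked in a row. In that row, C1-C3 rises to a double bond, C4-C9 rises to a double bond, and C3-C4 drops to a single bond. The step drawn here, read from left to right, is a cheletropic loss of sulfur dioxide from a 3-sulfolene to a diene.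

The saddle point of this step and the minima on both sides were optimised at B3LYP-D3(BJ)/def2-SVP, and every other level here is a single point on those geometries. How high is the barrier at the level of the geometry? What does each other level give for this saddle point, and what for the two ends of the path? How far does each barrier lie from the one at the level of the geometry?

What follows is electronic energy at B3LYP-D3(BJ)/def2-SVP in the gas phase wherever nothing else is named, with each barrier counted from the minimum at the reactant end of the path. The path from the ring crosses a saddle point with a barrier of 19.8 kcal/mol in electronic energy above the minimum at the reactant end of the path at B3LYP-D3(BJ)/def2-SVP in the gas phase. The first single point replaces the basis set alone and gives a barrier of 24.6 kcal/mol in electronic energy above the minimum at the reactant end of the path at B3LYP-D3(BJ)/def2-TZVP//B3LYP-D3(BJ)/def2-SVP in the gas phase. The second replaces the functional alone and yields a barrier of 26.9 kcal/mol in electronic energy above the minimum at the reactant end of the path at PBE0-D3(BJ)/def2-SVP//B3LYP-D3(BJ)/def2-SVP in the gas phase. The third replaces both functional and basis set, and there the calculation finds a barrier of 28.8 kcal/mol in electronic energy above the minimum at the reactant end of the path at ωB97X-D/6-311+G(d,p)//B3LYP-D3(BJ)/def2-SVP in the gas phase. The fourth also replaces both and arrives at a barrier of 32.9 kcal/mol in electronic energy above the minimum at the reactant end of the path at ωB97M-V/def2-TZVP//B3LYP-D3(BJ)/def2-SVP in the gas phase.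

Now the two ends of the path, with the ring on one side and the diene and sulfur dioxide on the other. The level of the geometry has a reaction energy in electronic energy between the minima at the two ends of the path at B3LYP-D3(BJ)/def2-SVP in the gas phase that comes to 2.4 kcal/mol. With the basis set replaced alone, the step has a reaction energy in electronic energy between the minima at the two ends of the path at B3LYP-D3(BJ)/def2-TZVP//B3LYP-D3(BJ)/def2-SVP in the gas phase that comes to 9.2 kcal/mol. With the functional replaced alone, it has a reaction energy in electronic energy between the minima at the two ends of the path at PBE0-D3(BJ)/def2-SVP//B3LYP-D3(BJ)/def2-SVP in the gas phase that comes to 14.3 kcal/mol. The third single point brings a reaction energy in electronic energy between the minima at the two ends of the path at ωB97X-D/6-311+G(d,p)//B3LYP-D3(BJ)/def2-SVP in the gas phase that comes to 10.5 kcal/mol, and the fourth brings a reaction energy in electronic energy between the minima at the two ends of the path at ωB97M-V/def2-TZVP//B3LYP-D3(BJ)/def2-SVP in the gas phase that comes to 15.4 kcal/mol.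

The shifts of the barrier remain, taken in the same sequence. For the basis set replaced alone, set against B3LYP-D3(BJ)/def2-SVP, B3LYP-D3(BJ)/def2-TZVP//B3LYP-D3(BJ)/def2-SVP raises the barrier, counted from the minimum at the reactant end of the path, by 4.7 kcal/mol, both in electronic energy in the gas phase. For the functional replaced alone, set against B3LYP-D3(BJ)/def2-SVP, PBE0-D3(BJ)/def2-SVP//B3LYP-D3(BJ)/def2-SVP raises the barrier, counted from the minimum at the reactant end of the path, by 7.0 kcal/mol, both in electronic energy in the gas phase. For the third single point, set against B3LYP-D3(BJ)/def2-SVP, ωB97X-D/6-311+G(d,p)//B3LYP-D3(BJ)/def2-SVP raises the barrier, counted from the minimum at the reactant end of the path, by 9.0 kcal/mol, both in electronic energy in the gas phase. For the fourth single point, set against B3LYP-D3(BJ)/def2-SVP, ωB97M-V/def2-TZVP//B3LYP-D3(BJ)/def2-SVP raises the barrier, counted from the minimum at the reactant end of the path, by 13.1 kcal/mol, both in electronic energy in the gas phase.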